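`C[N:4]=[N+:8]=[N-:6].CC/[CH:5]=[CH:2]/C=O>>CC[C@@H:5]1[N:6]=[N:8][N:4](C)[C@H:2]1C=O`

`C=C[N:4]=[N+:8]=[N-:6].CC/[CH:5]=[CH:2]/C=O>>C=C[N:4]1[N:8]=[N:6][C@H:5](CC)[C@H:2]1C=O`

As drawn, from left to right, either reaction is a 1,3-dipolar cycloaddition of an azide to an alkene.

The single change between the two structures is the group on N4: the methyl member carries a methyl group there, the vinyl member a vinyl group, whose two carbons are joined by a double bond. N4 gains a bond in the reaction, and the changed group sits directly on this reacting atom. In both members the azide is a chain of three nitrogens, N4, N8 and N6, with N8 in the middle bearing a formal positive charge and N6 at the end bearing a formal negative charge. The partner in both members is one and the same molecule, an unsaturated aldehyde with a trans double bond C2-C5; C2 carries the aldehyde group and C5 an ethyl group. Two bonds form, N4-C2 and N6-C5, and none breaks. C2-C5 drops to a single bond, and N4-N8 drops to a single bond. The product of each member is a triazoline, a five-membered ring that runs N4, N8, N6, C5, C2 and back to N4. C2 and C5 are stereocentres in both products.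

Gaps of 1.0 kcal/mol or less are left uncalled; electronic energy and the gas phase hold for every barrier here; the two barriers have one kind of zero: the separated molecules; one set of geometries, from B3LYP-D3(BJ)/def2-SVP, serves both levels.

The barriers at M06-2X/def2-TZVP are 21.5 kcal/mol for the methyl member and 23.2 kcal/mol for the vinyl member: the methyl member has the lower one, by 1.7 kcal/mol.

At ωB97M-V/def2-TZVP the calculation gives 19.3 kcal/mol for the methyl member and 20.7 kcal/mol for the vinyl member; the gap is 1.4 kcal/mol, and the lower barrier is the methyl member's.

The change from M06-2X/def2-TZVP to ωB97M-V/def2-TZVP moves the methyl member's barrier by -2.2 kcal/mol and the vinyl member's by -2.5 kcal/mol; the vinyl member's barrier less the methyl member's makes a gap of +1.7 kcal/mol before the change and of +1.4 kcal/mol after, a move of 0.3 kcal/mol.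

Over 490 counted pairs, made of 505 reactions of this class, by size, the median move is 2.3 kcal/mol for a barrier and 0.2 kcal/mol for a gap, and eight gaps of ten move by 0.4 kcal/mol or less; of the 271 pairs whose gap is called at M06-2X/def2-TZVP, the order is kept at ωB97M-V/def2-TZVP by 256, turned round by none and too close to call for 15; this pair is one of those counted.

Where a further pair of the class comes in, carry the gap over from M06-2X/def2-TZVP to ωB97M-V/def2-TZVP unchanged and allow 0.4 kcal/mol, which covers eight cases of ten; against a gap's 0.2 kcal/mol, a barrier's own median move is 2.3 kcal/mol: twice as much or more; these numbers leave aside how near either level comes to the truth.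

This pair's own move of the gap, 0.3 kcal/mol, lies within the 0.4 kcal/mol of eight in ten; the order of the two holds, with the methyl member the lower at M06-2X/def2-TZVP as at ωB97M-V/def2-TZVP.

How often such an estimate holds was counted on some computed cases of the class; for further cases it may hold less often.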